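`C=C/C(C)=[N:2]\[H].[N:1]#[N:9]>>C=C/C(C)=[N:2]/[N:1]=[N:9]\[H]`

Of the bonds that form or break here, has the bond between the imine nitrogen and its hydrogen come furthest at the transition state?

As drawn, an imine bearing a methyl group and a vinyl group on its carbon meets dinitrogen. N2-N1 forms, N9-H2 forms and N2-H2 breaks. The four reacting atoms make up a four-membered ring at the transition state. In the calculation, the reactant end of the path is one complex in which the two partners lie side by side.

In the order reactant end of the path, transition state, product end, the bonds that change have these Wiberg orders (IAO basis, at B3LYP-D3(BJ)/def2-SVP): N9-H2 0.00, 0.61, 0.87; N2-N1 0.00, 0.60, 1.07; N2-H2 0.92, 0.29, 0.04; N1-N9 3.00, 2.36, 1.93.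

N2-H2 is the bond of the imine nitrogen to its hydrogen, and N2-N1 joins that same nitrogen to the near atom of dinitrogen; among the bonds that form or break the one furthest along at the transition state is N2-H2, which breaks, at 71% of its change in bond order; the one least far along is N2-N1, which forms, at 56%.

Over the bonds that form or break (N9-H2, N2-N1 and N2-H2), and not over those that only change their order, the synchronicity at the transition state comes to 0.92; at 1 all of them would have gone through the same share of their change in bond order.

In the mode that belongs to the single imaginary frequency of 798i cm-1 at the transition state, N2-H2 has the largest share of the stretching of the three forming and breaking bonds: 75%.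

In e, and once more in the order reactant end of the path, transition state, product end, the named atoms bear these IAO charges, at B3LYP-D3(BJ)/def2-SVP: H2 0.22, 0.23, 0.20; N2 -0.43, -0.34, -0.25; N1 0.00, 0.02, -0.02; N9 0.01, -0.13, -0.23.

N9 is the atom of dinitrogen remote from the imine, the one that receives the hydrogen H2; among the named atoms N9 has become more negative by 0.14 e on the way to the transition state, more than any other.

Reactant end of the path, transition state, product end: in that order, the sum of the Wiberg orders of the changing bonds that end at one atom: N9 (N9-H2 and N1-N9): 3.00, 2.97, 2.80, the transition state's neither the lowest nor the highest of the three by as much as 0.10.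

For this addition of the imine nitrogen-hydrogen bond across dinitrogen the calculation gives a barrier in electronic energy above the separated molecules at ωB97M-V/def2-TZVP//B3LYP-D3(BJ)/def2-SVP in the gas phase that comes to 93.4 kcal/mol.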